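`C[C:2](C)=[N:4]N[C:8](=O)[OH:9]`

The forecaster's first thought, as I retell it, concerned what the product would give up. The forecaster reasoned that the reactant is a comfortable conjugated chain and that the product carries a small ring that pays nothing back. It reasoned that the conjugation of the imine and of the carbonyl group would go uncompensated. From there the forecaster concluded that the transition state should look like the product, that is, late. The ring bond C8-N4 was expected to be already fairly short there, and C8-O9 was expected to be well stretched.

On the height of the climb the forecaster argued from what little help the groups would give. The methyl groups on C2 were expected to steady some positive character as O9 arrives, a mild aid in the forecaster's view. The forecaster thought N4 would have to turn its lone pair toward C8 to reach it. It reasoned that closing the ring while shedding O9 would force very acute angles. It reasoned too that no base and no proton relay would be at hand to soften any charge separation. The barrier was therefore expected to be very high.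

Now I go through the step myself, structures first. I start from `C[C:2](C)=[N:4]N[C:8](=O)[OH:9]`. I must arrive at `C[C:2](C)([N:4]1N[C:8]1=O)[OH:9]`. I read off what is joined to what. C2 carries two methyl groups and a double bond to N4. N4 is bonded to a second nitrogen, which bears a hydrogen and is bonded to C8. C8 is a carbonyl carbon and carries the hydroxyl oxygen O9. In the product, C8-N4 is a new bond, so N4, the other nitrogen and C8 make a ring of three atoms. C2-O9 forms as well. C8-O9 breaks. The hydroxyl group therefore moves as a whole from C8 to C2. C2-N4 drops to a single bond.

Which atoms take part at the saddle point? C2, N4, C8 and O9. They form a ring of four atoms. I commit to that and ask how the change is spread along the path. Here along the path the bonds change in one stage.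

Next, the geometry. I take the ring bond. The optimised saddle point has C8-N4 at 1.63 Å at the transition state. The forecast of 1.75 Å for C8-N4 is 0.12 Å longer than the calculated value and counts as a hit.

Then the bond that lets the hydroxyl group go. It starts with C8-O9 at 1.35 Å at the reactant end of the path. At the top I find C8-O9 at 1.64 Å at the transition state. On this distance, the forecast of 1.95 Å for C8-O9 is 0.31 Å longer than the calculated value.

One bond is left, the one that receives O9. For it, C8-O9 at the transition state, 1.64 Å, is shorter than C2-O9, 1.82 Å. The motion at the top belongs to a single imaginary frequency of 590i cm-1, and of the stretching of the three forming and breaking bonds in the imaginary mode, C2-O9 makes up 56%.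

Lengths alone do not tell me how far each bond has come. I need bond orders. A word on what they are: bond orders are Wiberg bond orders in the IAO basis and charges are IAO charges, at B3LYP-D3(BJ)/def2-SVP. For the ring bond, C8-N4 has covered 53% of the way to its product bond order at the transition state. For the arriving oxygen, C2-O9 has covered 47% of the way to its product bond order. For the departing oxygen, C8-O9 has covered 45% of the way to its product bond order. As a whole, the three forming and breaking bonds have made 48% of their change in bond order on average. The double bond shows a bond order of 1.22 for C2-N4. That brings me to where the saddle point lies between the two ends: the blind forecast that the transition state would be late does not hold: this is a central transition state.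

Only the energy remains. The convention comes before it: the level is ωB97M-V/def2-TZVP//B3LYP-D3(BJ)/def2-SVP in the gas phase and the energies are given in electronic energy, unless something else is named; a barrier is counted from the minimum at the reactant end of the path. The two ends are separated by a 31.1 kcal/mol reaction energy in electronic energy between the minima at the two ends of the path at ωB97M-V/def2-TZVP//B3LYP-D3(BJ)/def2-SVP in the gas phase. The climb itself comes out as a 72.4 kcal/mol barrier in electronic energy above the minimum at the reactant end of the path at ωB97M-V/def2-TZVP//B3LYP-D3(BJ)/def2-SVP in the gas phase. For this height, the blind forecast of 61.0 kcal/mol for the barrier in electronic energy above the minimum at the reactant end of the path at ωB97M-V/def2-TZVP//B3LYP-D3(BJ)/def2-SVP in the gas phase lies 11.4 kcal/mol under the calculated value.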